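`[CH3:3][OH:6].C[C@H](c1ccoc1)[CH:5]=[O:2]>>[CH2:3]=[O:6].C[C@H](c1ccoc1)[CH2:5][OH:2]`

`[CH3:3][OH:6].CCC[C@@H](C)[CH:5]=[O:2]>>[CH2:3]=[O:6].CCC[C@@H](C)[CH2:5][OH:2]`

The two reactions shown share their class: either one, taken from left to right as drawn, is an uncatalysed transfer of two hydrogens from an alcohol to a carbonyl group.

The 3-furyl member and the propyl member share one partner on each side: methanol stands on the left-hand side of both, formaldehyde on the right-hand side of both. Beside methanol on the left-hand side stands an aldehyde, with C5 as its carbonyl carbon and O2 as its carbonyl oxygen. Beside formaldehyde on the right-hand side stands a primary alcohol, in which C5 is a methylene carbon and O2 a hydroxyl oxygen. The right-hand side has two bonds that the left-hand side lacks: H3-C5 forms at the carbonyl carbon, and H6-O2 forms at the carbonyl oxygen. Two bonds of the left-hand side are gone: H3-C3 breaks at the methanol carbon, and O6-H6 breaks at the methanol oxygen. As drawn, C5-O2 drops to a single bond and C3-O6 rises to a double bond. The one group that is changed stands on the carbon next to C5: the 3-furyl member has the 3-furyl group there, and the propyl member the propyl group. On the right-hand side each group holds that same place, next to C5, the carbon that now bears H3 and O2.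

What is compared throughout is the electronic reaction energy in the gas phase; reactants and products keep the structures optimised at B3LYP-D3(BJ)/def2-SVP, at whichever level their energy is computed; one definition serves both members: right-hand side less left-hand side, taken between the separate, relaxed molecules of the two sides; reaction energies are ranked with their signs, the more negative being the lower, and not ranked at 1.0 kcal/mol or less apart.

At M06-2X/def2-TZVP, 3.9 kcal/mol is computed as the reaction energy of the 3-furyl member, 5.9 kcal/mol as that of the propyl member: the 3-furyl member is lower in reaction energy by 2.0 kcal/mol.

The 3-furyl member has a reaction energy of 4.0 kcal/mol at ωB97M-V/def2-TZVP, the propyl member one of 5.6 kcal/mol: a difference of 1.6 kcal/mol, and the 3-furyl member lies lower.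

Subtracting the 3-furyl member's reaction energy from the propyl member's gives the energy of a formal exchange: the propyl member's reaction forwards, the 3-furyl member's backwards.

The 3-furyl member's reaction energy shifts by +0.1 kcal/mol between M06-2X/def2-TZVP and ωB97M-V/def2-TZVP; the propyl member's shifts by -0.3 kcal/mol; the difference reads +2.0 kcal/mol at M06-2X/def2-TZVP and +1.6 kcal/mol at ωB97M-V/def2-TZVP and so changes by 0.4 kcal/mol.

The count for this class covers 249 pairs built from 225 reactions: this change of level shifts a reaction energy by 0.2 kcal/mol and the difference within a pair by 0.2 kcal/mol, median sizes; in eight pairs out of ten the difference changes by at most 0.4 kcal/mol; of 154 pairs with a lower member at M06-2X/def2-TZVP, that member is still the lower at ωB97M-V/def2-TZVP in 150, the other one in none, and the call is too close in 4; that count includes this pair.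

For a pair of the class that was not counted, take the difference as it stands at M06-2X/def2-TZVP and use that value at ωB97M-V/def2-TZVP: eight pairs out of ten stay within 0.4 kcal/mol; of the 154 ranked pairs the ranking survives in 150; single reaction energies are shifted no more than differences in this class: 0.2 kcal/mol against 0.2 kcal/mol in the median; the accuracy of either level is not what these counts test.

For this pair the rule is off by 0.4 kcal/mol, a miss within the 0.4 kcal/mol that covers eight pairs in ten; the 3-furyl member stays the lower member, at M06-2X/def2-TZVP and at ωB97M-V/def2-TZVP.

How often such an estimate holds was counted on some computed cases of the class; for further cases it may hold less often.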